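How far along its path does the saddle point of this step lie, how does that go with the reaction energy, and does this step go with its class?

In `C/C(Br)=[C:9]1/[CH2:8][C:7](=O)[O:2]1>>CC(Br)=[C:9]=[O:2].O=[C:7]=[CH2:8]`, the groups at the reacting atoms can be read straight off the drawing. C9 carries a double bond to a carbon outside the ring, and that neighbouring carbon bears a bromine atom and a methyl group. C8 is a methylene group with two hydrogens. C7 is the carbonyl carbon of the lactone, and its carbonyl oxygen stands outside the ring. O2 is the ring oxygen, bonded to C7 and C9. As drawn, from left to right, this step is a [2+2] cycloreversion of a 4-alkylidene beta-lactone to two ketenes.

The reactant `C/C(Br)=[C:9]1/[CH2:8][C:7](=O)[O:2]1` holds a four-membered ring, and its members, going round, are C9, C8, C7 and O2. All four ring bonds change in this step. Two of them break: C8-C9 breaks and C7-O2 breaks. These two bonds lie opposite each other in the ring and share no atom. The other two ring bonds stay in place: C8-C7 rises to a double bond, and O2-C9 rises to a double bond. No bond forms between atoms that are apart in the reactant.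

The two products can now be assembled from the pieces of the ring. C7 keeps its carbonyl oxygen and holds on to C8, so this fragment is the parent ketene `O=[C:7]=[CH2:8]`, with the two hydrogens of the methylene group at its carbon end. C9 keeps its double bond to the carbon that bears bromine and methyl and holds on to O2, so this fragment is the substituted ketene `CC(Br)=[C:9]=[O:2]`. Of the five carbons of the reactant, three end up in the substituted ketene and two in the parent ketene. Each product receives one of the two oxygens, and the bromine atom and the methyl group stay together on the terminal carbon of the substituted ketene. The two bonds to watch along the path are C8-C9 and C7-O2.

How far a bond has come means the share that it has made of its change in Wiberg bond order between the path's two ends; energies are electronic, at B3LYP-D3(BJ)/def2-SVP, in the gas phase, counted from the minimum at the reactant end of the path. The step has a barrier of 47.2 kcal/mol and a reaction energy of +28.9 kcal/mol. The saddle point in numbers: C8-C9 1.61 Å (bond order 0.77) and C7-O2 2.45 Å (bond order 0.14). At the saddle point the two breaking bonds have come 55% of their way on the mean; its class, 53 steps computed alike, has a median of 57%, with eight of ten from 54% to 62%: this step lies at the lower edge of that span, within a point of its end. Cut in two at their median reaction energy, +24.5 kcal/mol, these steps part so: the less uphill half has its saddle points at a median of 60%, the other half at 56%: in this class the bonds have come further at the saddle points of the less uphill steps; this step is of the more uphill half. Three classes, computed alike and ordered by their median reaction energies, each with that median and, behind it, the median of how far the bonds have come at its saddle points: an epoxidation of an alkene by a peracid (the Prilezhaev reaction), 177 steps: -53.6 kcal/mol, 27%; a 1,3-dipolar cycloaddition of a diazo compound to a thiocarbonyl group, 49 steps: -23.1 kcal/mol, 31%; this step's class, 53 steps: +24.5 kcal/mol, 57%. Of every 100 steps of this step's class 0 have the bond in C8-C9's place further along at the saddle point, 98 the one in C7-O2's place, and in 2 the two are level or no call can be made; in this step C7-O2 is the further along. Within 5 points of the median of this step's class: there lie eight of ten or more of its steps, and so much a next step of the class has to allow for.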